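In `C[C:7](=[O:4])[SiH2:2]c1ccccc1Cl>>C[C:7][O:4][SiH2:2]c1ccccc1Cl` the bond to be made is Si2-O4 and the bond to be broken is Si2-C7. As drawn, from left to right, this step is a 1,2-shift of silicon from carbon to oxygen in an acylsilane.

What does the starting molecule carry at its reacting atoms? C7 is the carbonyl carbon. It bears a methyl group, the double bond to O4 and the single bond to Si2. O4 is bonded to C7 alone. Si2 bears two hydrogens, C7 and one carbon of a benzene ring.

Where does the chlorine stand? The six-membered ring carries one chlorine atom, on the ring carbon next to the one bonded to Si2. The drawing shows this ring and its chlorine on both sides of the arrow, with the same bonds. The methyl group on C7 and the two hydrogens on Si2 also stand on both sides.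

Which bonds change, then? Three bonds change, and all of them lie among the three atoms Si2, C7 and O4. Si2-C7 breaks. Si2-O4 forms. C7-O4 drops to a single bond.

What is new in the product? The new Si2-O4 bond links silicon to oxygen, and O4 now bears both C7 and Si2. C7 now bears the methyl group and O4 and nothing else: two bonds, no hydrogen and no formal charge as drawn. Si2 has O4 as its fourth partner in the place of C7.

Electronic energies in the gas phase, barriers from the reactant at its lowest located minimum; both levels on geometries from B3LYP-D3(BJ)/def2-SVP. The barrier of this step: 36.8 kcal/mol at B3LYP/def2-SVP; 38.0 kcal/mol at B3LYP-D3(BJ)/def2-SVP; the move, +1.2 kcal/mol. Eight of ten of the 77 steps of its class computed alike show a move between +0.6 kcal/mol and +2.1 kcal/mol, with a median of +1.4 kcal/mol: this step lies inside that span. A next step of this class computed alike: its barrier at B3LYP/def2-SVP plus the class's median, give or take 0.8 kcal/mol, is what to expect at B3LYP-D3(BJ)/def2-SVP: it held in eight of ten or more of these steps. On this step itself 36.8 kcal/mol with the median added gives 38.2 kcal/mol, 0.2 kcal/mol from the 38.0 kcal/mol at B3LYP-D3(BJ)/def2-SVP: within that allowance; taken as it is, the barrier at B3LYP/def2-SVP misses that at B3LYP-D3(BJ)/def2-SVP by 1.2 kcal/mol; this step is one of the 77 steps counted.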